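What could the forecaster see? The structures, the level, the medium and which bonds change; no energy and no length from the calculation. The step as drawn is `c1cc2c([c:3]([O-:7])c(c(o2)=O)[C@H]2OCCc3ccccc32)cc1.C(=C)[CH2:6][Br:9]>>O1[C@H](c2[c:3](c3c(oc2=O)cccc3)[O:7][CH2:6]C=C)c2ccccc2CC1.[Br-:9]`. The drawing shows an SN2 attack on an alkyl halide by an aryloxide. In the substrate O7 stands on C3 and carries the negative charge. In the allyl bromide Br9 stands on C6, the methylene carbon next to the vinyl group. O7-C6 forms and C6-Br9 breaks.

From the structures alone, how high should the barrier be? The forecaster reasoned that O7 would be a poor nucleophile. It thought the charge was spread from O7 through the ring into the lactone carbonyl. It judged the anion to be close to bromide in basicity, and it concluded that little driving force should be available. Against this it expected help at C6: an unhindered allylic carbon with a vinyl neighbour, and bromide as a good leaving group. The forecaster concluded that the barrier should stand above that of a simple phenoxide. It reasoned that a weak nucleophile and a nearly thermoneutral step should give a fairly central transition state. It expected C6-Br9 to be clearly stretched, and it expected O7-C6 to stay clearly longer than in the product.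

What kind of number can test all this? A neural network potential named OrbMol v2 yielded both energies and geometries. The measure is gas-phase free energy (low modes treated after Grimme, at 298 K and 1 atm), from the partners' complex, if nothing else is said.

How high, then, does the step stand? The computation shows a barrier of 19.0 kcal/mol. The blind forecast of 17.0 kcal/mol for the barrier turned out 2.0 kcal/mol too low. One starting conformer lies behind the barrier.

What angle do the three reacting atoms make? The computed structure shows O7-C6-Br9 at 164° at the transition state.

How far have the bonds changed there? GFN2-xTB yielded charges and Wiberg bond orders. The transition state carries an O7-C6 bond order of 0.40 at the saddle point and a C6-Br9 bond order of 0.33. C3-O7 is drawn single on both sides, so the drawing says nothing about it, and a number is needed. The same structure has a C3-O7 bond order of 1.33.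

Lengths remain to be asked about. For the bond that forms, what is the yardstick? The product supplies it, and the calculation sets O7-C6 measuring 1.47 Å at the path's end beside an O7-C6 length of 1.92 Å in the transition state. The forecast of 2.00 Å for O7-C6 turned out 0.08 Å too long.

And the bond that breaks? Here the reactant supplies the comparison, with a C6-Br9 length of 1.98 Å at the start of the path beside C6-Br9 measuring 2.66 Å in the transition state. The forecast of 2.42 Å for C6-Br9 turned out 0.24 Å too short. The potential approximates ωB97M-V with def2-TZVPD.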